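The groups next to the reacting atoms can be read directly from `C[N-:3][N+:1]#[C:4]c1ccc(F)cc1.FC(F)(F)OC[C:9]#[CH:7]>>C[n:3]1[n:1][c:4](-c2ccc(F)cc2)[cH:7][c:9]1COC(F)(F)F`. N3 bears a methyl group and a formal negative charge, and it is bonded to N1, which carries a formal positive charge. C4 bears a para-fluorophenyl ring. At the other reactant, the terminal carbon C7 bears a hydrogen atom, while C9 bears a methylene group linked through oxygen to a trifluoromethyl group. C4-N1 and C7-C9 are drawn as triple bonds in the reactants. The step drawn here, read from left to right, is a 1,3-dipolar cycloaddition of a nitrile imine to an alkyne. Two bonds form, C4-C7 and N3-C9. The product contains a five-membered ring with two adjacent nitrogen atoms. N3 keeps its methyl group and C9 keeps its methylene group, and these two ring atoms are neighbours.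

How high does the saddle point between the two molecules lie? Can one number describe it, and what becomes of that number as the kind of energy changes?

To place the saddle point, a convention is needed: the level here is ωB97M-V/def2-TZVP//B3LYP-D3(BJ)/def2-SVP in the gas phase and the kind of energy electronic energy, save where another is named; a barrier is measured from the separated molecules. On this basis the step has a barrier of 5.1 kcal/mol above the separated molecules, in electronic energy at ωB97M-V/def2-TZVP//B3LYP-D3(BJ)/def2-SVP in the gas phase. The first correction concerns vibration. Zero-point energy is the vibrational energy that a molecule retains in its lowest vibrational state. That term brings the step to a barrier of 5.6 kcal/mol above the separated molecules, in electronic energy with zero-point energy at ωB97M-V/def2-TZVP//B3LYP-D3(BJ)/def2-SVP in the gas phase. Thermal terms come next, and the calculation places the saddle point at a barrier of 5.4 kcal/mol above the separated molecules, in enthalpy at ωB97M-V/def2-TZVP//B3LYP-D3(BJ)/def2-SVP in the gas phase. The passage to free energy is the next stop on the way. The barrier, counted from the separated molecules, rises by 12.7 kcal/mol when free energy (harmonic, 1 atm) takes the place of electronic energy at B3LYP-D3(BJ)/def2-SVP in the gas phase. The barrier itself stands as a barrier of 17.8 kcal/mol above the separated molecules, in free energy (harmonic, 1 atm) at ωB97M-V/def2-TZVP//B3LYP-D3(BJ)/def2-SVP in the gas phase. One further treatment gives the step a barrier of 19.2 kcal/mol above the separated molecules, in free energy (low modes after Grimme, 1 atm) at ωB97M-V/def2-TZVP//B3LYP-D3(BJ)/def2-SVP in the gas phase. The barrier, counted from the separated molecules, rises by 14.1 kcal/mol when free energy (low modes after Grimme, 1 atm) takes the place of electronic energy at B3LYP-D3(BJ)/def2-SVP in the gas phase. The standard state is the last choice in this series. The other standard state gives a barrier of 15.9 kcal/mol above the separated molecules, in free energy (harmonic, 1 M) at ωB97M-V/def2-TZVP//B3LYP-D3(BJ)/def2-SVP in the gas phase and a barrier of 17.3 kcal/mol above the separated molecules, in free energy (low modes after Grimme, 1 M) at ωB97M-V/def2-TZVP//B3LYP-D3(BJ)/def2-SVP in the gas phase.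

Where does the step lead? The path has a reaction energy between the minima at the two ends of the path, in electronic energy at B3LYP-D3(BJ)/def2-SVP in the gas phase that comes to -106.8 kcal/mol. The step shows a reaction energy between the minima at the two ends of the path, in electronic energy at ωB97M-V/def2-TZVP//B3LYP-D3(BJ)/def2-SVP in the gas phase that comes to -111.0 kcal/mol.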